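Reactant end of the path, every bond still as drawn on the left: `c1ccc([C:7]#[N+:6][CH2-:4])cc1.c1cc([C:2]#[CH:8])co1>>c1ccc([C:7]2=[N:6][CH2:4][C:2](c3ccoc3)=[CH:8]2)cc1`. Two partners, nothing joined yet. The first is a nitrile ylide, a linear-drawn chain of three heavy atoms: C7, N6, C4. C7 carries a phenyl ring and is triple-bonded to N6. N6 has a formal positive charge and a single bond to C4. C4 is a methylene end with two hydrogens and a formal negative charge. The second partner is a terminal alkyne on a furan ring. C8 is the alkyne end and carries one hydrogen. C2 is the inner alkyne carbon, attached to a furan carbon that has no bond to the ring oxygen.

As drawn, from left to right, this step is a 1,3-dipolar cycloaddition of a nitrile ylide to an alkyne.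

Now the bookkeeping, reading left to right. Two new bonds are needed, and the labels say which ones. C7-C8 forms, joining the phenyl-bearing end of the ylide to the hydrogen-bearing end of the alkyne. C4-C2 forms, joining the methylene end to the furan-bearing alkyne carbon. No bond breaks as drawn. C8-C2 is triple on the left and double on the right. C4-N6 is drawn single on both sides, though the formal charges on its two atoms are gone on the right.

The product is `[CH:8]1=[C:2](c2ccoc2)[CH2:4][N:6]=[C:7]1c1ccccc1`, and its new five-membered ring runs C7, N6, C4, C2, C8. Note to self on what each ring atom bears there. C7 keeps its phenyl ring and has a double bond to N6. N6 has no hydrogen and no substituent outside the ring. C4 is a neutral methylene with both its hydrogens. C2 keeps the furan ring and has a double bond to C8, and C8 keeps its one hydrogen. So the furan-bearing carbon sits next to the methylene, and the hydrogen-bearing carbon sits next to the phenyl-bearing carbon. The phenyl ring and the furan ring are drawn the same on both sides, and neither takes part in the bond changes as drawn.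

How far a bond has come means the share that it has made of its change in Wiberg bond order between the path's two ends; energies are electronic, at B3LYP-D3(BJ)/def2-SVP, in the gas phase, counted from the complex of the two partners. This step's barrier is 10.5 kcal/mol and its reaction energy -89.6 kcal/mol. The saddle point has C7-C8 at 2.35 Å (bond order 0.24) and C4-C2 at 2.62 Å (bond order 0.17). 18%: so far, on the mean, the two forming bonds have come at the saddle point; over 207 steps of the class, computed alike, the median is 19%, and the middle eight tenths run from 16% to 20%: this step lies inside that span. Up to a reaction energy of -86.8 kcal/mol, their median, these steps make up the more downhill half, with saddle points at a median of 18%; the other half at 19%: within a point of each other: in this class the two halves do not part; this step is of the more downhill half. From class to class: of the 167 classes computed alike, the third whose median reaction energies are the most downhill (-107.9 kcal/mol to -35.0 kcal/mol) has its classes' saddle points at a median of 26%, the middle third 39%, the third at the uphill end (-7.8 kcal/mol to +38.4 kcal/mol) 51%; this step's class, at -86.8 kcal/mol, is of the first third; for related steps textbooks know this direction, the more downhill the earlier the saddle point, as the Hammond postulate. Within 3 points of the median of this step's class: there lie eight of ten or more of its steps, and so much a next step of the class has to allow for.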